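Start with what is drawn. The azide `[N-:3]=[N+:8]=[N:1]c1ccc(C(F)(F)F)cc1` has three nitrogens in a row: N1 carries the aryl ring, N8 stands in the middle and N3 stands at the free end. The aryl ring has a trifluoromethyl group at the position opposite the azide. The alkyne `C[C:6]#[C:2]CC` has two carbons joined by the triple bond: C2 carries an ethyl group and C6 carries a methyl group. Neither alkyne carbon has a hydrogen on it, and one extra carbon in a side chain is all that tells the two ends apart.

Azide and alkyne can meet in two ways, and each way forms two new bonds, one at each end of the azide. On path 2, N1 bonds to C2 and N3 bonds to C6. The product of path 2 is `CC[c:2]1[c:6](C)[n:3][n:8][n:1]1-c1ccc(C(F)(F)F)cc1`, with the ethyl group on the ring carbon beside the aryl-bearing nitrogen. On path 1, N1 bonds to C6 and N3 bonds to C2. The product of path 1 is `CCc1nnn(-c2ccc(C(F)(F)F)cc2)c1C`, with the methyl group in that spot. For someone planning this reaction, the question is how high the barrier of each path comes out.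

The forecaster reasoned that methyl and ethyl would push on the triple bond about equally. It judged that the trifluoromethyl group would act on both paths in the same way. The aryl ring on N1 should come closest to the alkyl group on the carbon approaching N1. The forecaster thought that an ethyl group would be a slightly worse neighbour there than a methyl group, and it reasoned that this effect would stay small with two simple alkyl groups. The forecaster expected that the two barriers would come out about the same.

What follows is electronic energy at ωB97M-V/def2-TZVP on geometries from B3LYP-D3(BJ)/def2-SVP in the gas phase wherever nothing else is named, with each barrier counted from the separated molecules. On the height of the two barriers, the blind forecast that the two barriers would come out about the same holds: the barrier in electronic energy above the separated molecules at ωB97M-V/def2-TZVP//B3LYP-D3(BJ)/def2-SVP in the gas phase on path 1, 20.3 kcal/mol, and that on path 2, 20.4 kcal/mol, are about the same. The barrier in electronic energy above the separated molecules at ωB97M-V/def2-TZVP//B3LYP-D3(BJ)/def2-SVP in the gas phase of path 2 and that of path 1 lie 0.1 kcal/mol apart, which counts as about the same. Path 1 and path 2 lie too close to name a winner.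

Now the transition states. On each path the reacting atoms form a ring of five atoms: N1, N8, N3, C2 and C6. The charges are IAO charges and the bond orders are of Wiberg's kind, in the IAO basis, at B3LYP-D3(BJ)/def2-SVP. On path 2, where the ethyl carbon meets N1, N3-C6 at the transition state of path 2, 2.08 Å, is shorter than N1-C2, 2.31 Å. On path 1, where the methyl carbon meets N1, N3-C2 at the transition state of path 1, 2.07 Å, is shorter than N1-C6, 2.33 Å. On each path the contact at N3 belongs to the free end of the azide, and the contact at N1 belongs to the nitrogen with the aryl ring. As for the position along the reaction path, the transition state is early in both paths.

Charge is the next thing to look at on the azide, and the two paths are about the same in the charge on N1 and the charge on N3, all at the transition state. The alkyne carbons come next. On path 2, the carbon meeting N1 and the carbon meeting N3 show a charge of -0.01 e on C2 at the transition state of path 2 and a charge of -0.04 e on C6. On path 1, the same two roles show a charge of -0.01 e on C6 at the transition state of path 1 and a charge of -0.05 e on C2.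

For the finished rings, the reaction energy in electronic energy between the separate, relaxed molecules of the two sides at ωB97M-V/def2-TZVP//B3LYP-D3(BJ)/def2-SVP in the gas phase on path 1, -69.5 kcal/mol, and that on path 2, -69.2 kcal/mol, are about the same. The method behind the geometries has its own pair of barriers, and the barrier in electronic energy above the separated molecules at B3LYP-D3(BJ)/def2-SVP in the gas phase on path 1, 14.3 kcal/mol, and that on path 2, 14.4 kcal/mol, are about the same.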